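Here is the step in front of you today: `C[C:4]1(O)C[O:7][CH2:5]1>>C[C@@H:4](O)C[O+:7]=[CH-:5]`. Start with what sits on the reacting atoms as drawn: C4 carries a methyl group and a hydroxyl group, C5 carries two hydrogens, H5 being one of them, and O7 is the oxygen joining C5 to an unlabelled methylene carbon. By its class are meant the steps of two public data sets, computed anew, that share its pattern of bonds formed, broken and changed in order between the same elements.

What is the reactant, then? You have `C[C:4]1(O)C[O:7][CH2:5]1`, an oxetane: a four-membered ring made of C4, C5, O7 and that methylene carbon, which is bonded to C4. C4 has no hydrogen of its own as drawn. Its four bonds go to the methyl carbon, the hydroxyl oxygen, the methylene carbon and C5.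

Which bonds change? Go through them with me. C5-H5 breaks, and H5 passes over to C4, where the new bond C4-H5 forms. C4-C5 breaks as well, so the ring opens. C5-O7 rises to a double bond. That makes two bonds broken, one formed and one changed in order. What happens at the saddle point? There C4, C5 and H5 make up a three-membered ring, and C5-O7 lies outside it.

And the product? It is `[CH-:5]=[O+:7]C[C@@H:4](C)O`, an open chain. C4 now bears the former H5 beside its methyl and hydroxyl groups, and the drawing gives that carbon a defined configuration. C5 is now a chain end with one hydrogen and a formal negative charge, double-bonded to O7, which carries a formal positive charge.

Electronic energies in the gas phase, barriers from the minimum at the reactant end of the path; both levels on geometries from B3LYP-D3(BJ)/def2-SVP. At B3LYP/def2-SVP this step's barrier is 79.1 kcal/mol, at B3LYP-D3(BJ)/def2-SVP 78.7 kcal/mol: a move by -0.4 kcal/mol. Eight of ten of the 223 steps of its class computed alike show a move between -0.6 kcal/mol and +0.2 kcal/mol, with a median of -0.3 kcal/mol: this step lies inside that span. A small median move, -0.3 kcal/mol: what counts on a next step of this class computed alike is the allowance, 0.5 kcal/mol around the barrier at B3LYP/def2-SVP with the median added: it held in eight of ten or more of these steps. For this step too the sum came within the allowance: 78.8 kcal/mol, 0.1 kcal/mol from its barrier at B3LYP-D3(BJ)/def2-SVP; with nothing added the two barriers lie 0.4 kcal/mol apart; this step is itself among the 223 steps counted.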